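`C[C:9](=[CH2:6])[CH:8]=[O:4].C1C[CH:5]=[CH:1]O1`

Two bonds have to be made, C6-C1 and O4-C5, in the reaction as drawn: `C[C:9](=[CH2:6])[CH:8]=[O:4].C1C[CH:5]=[CH:1]O1>>C[C:9]1=[CH:8][O:4][C@@H:5]2CCO[C@@H:1]2[CH2:6]1`. As drawn, from left to right, this step is a hetero-Diels-Alder reaction of a heterodiene with an alkene. On the left stands `[CH2:6]=[C:9](C)[CH:8]=[O:4]`, an unsaturated aldehyde whose four-atom heterodiene chain runs from the methylene end C6 through C9 and C8 to the carbonyl oxygen O4. A methyl group sits on C9, and C8 carries the aldehyde hydrogen. Its partner, `[CH:5]1=[CH:1]OCC1`, is a five-membered ring with one oxygen, and the alkene in that ring joins C1 to C5. C1 is bonded to the ring oxygen, whereas C5 is bonded to a ring methylene group. Each of these two alkene carbons carries one hydrogen. On the right stands a single molecule, `C[C:9]1=[CH:8][O:4][C@@H:5]2CCO[C@@H:1]2[CH2:6]1`. In it, C6-C1 forms between the methylene end and the alkene carbon that bears the ring oxygen, and O4-C5 forms between the carbonyl oxygen and the other alkene carbon. C6-C9, C8-O4 and C1-C5 each drop to a single bond, and C9-C8 rises to a double bond. The new ring has six members, with O4 as its one oxygen, and it shares the edge C1-C5 with the five-membered ring. C1 and C5 are stereocentres of the product, each drawn with a defined configuration. Both reaction energies are taken between the separate, relaxed molecules of the two sides, the reactant side's energy being taken off the product side's; in this class two molecules become one; energies, geometries and harmonic frequencies alike come from B3LYP-D3(BJ)/def2-SVP, gas phase. This step has an electronic reaction energy of -27.1 kcal/mol; with zero-point energy it stands at -21.8 kcal/mol: a correction of +5.3 kcal/mol. Every vibration keeps some energy even at absolute zero, its zero-point energy; where two molecules join, part of their translation and rotation turns into new vibrations, which add to the product side's zero-point energy. For the 22,029 computed steps of whatever class in which two molecules become one, the largest with 28 non-hydrogen atoms, +4.5 kcal/mol is the median correction, and from +3.4 kcal/mol to +5.6 kcal/mol lie four in five; without a class to go by, the estimate is the electronic reaction energy plus 4.5 kcal/mol, give or take 1.1 kcal/mol. That margin comes from the classes counted, most of them cycloadditions, and holds less often outside them. In this class by itself 174 steps are counted: a median correction of +5.3 kcal/mol, with four in five from +4.9 kcal/mol to +6.0 kcal/mol; the step told here stands inside that range. The class's rule gives a further step's reaction energy with zero-point energy as its electronic reaction energy plus 5.3 kcal/mol, give or take 0.7 kcal/mol, that range's farthest reach from its median; both margins are on the correction between the two kinds of energy, neither on the level's own error. On this step, by the count of molecules alone, -27.1 kcal/mol plus 4.5 kcal/mol gives -22.6 kcal/mol, 0.8 kcal/mol from the computed -21.8 kcal/mol: inside the count's margin of 1.1 kcal/mol. With the class's median, -27.1 kcal/mol plus 5.3 kcal/mol, the estimate for this step, -21.8 kcal/mol, meets the computed value to the tenth; here the class's rule comes nearer.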